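Of the two new bonds in this step, which has come further by the transition state? As drawn: `Fc1ccccc1[C:2]#[CH:4].C[B:1](Cl)[Cl:8]>>C[B:1](Cl)/[CH:4]=[C:2](/c1ccccc1F)[Cl:8]`. As drawn, from left to right, this step is a haloboration of an alkyne, boron and the halogen adding to one side over four centres. Partner A is `[CH:4]#[C:2]c1ccccc1F`, which bears C2 and C4, and partner B is `C[B:1](Cl)[Cl:8]`, which bears B1 and Cl8.

Reading the structures: C4 is the alkyne end carrying one hydrogen, and C2 carries the aryl ring, with fluorine on the ring carbon next to the point of attachment. B1 carries a methyl group and two chlorines, one of them Cl8. C4-B1 forms, C2-Cl8 forms, and B1-Cl8 breaks. C4 and C2 are triple-bonded in partner A and double-bonded in the product. Open questions: how far has Cl8 moved from B1 at the saddle point, how close has it come to C2, and which way do electrons move between the partners?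

The starting point for the breaking bond is B1-Cl8 at 1.77 Å at the reactant end of the path. The targets for the new bonds are C4-B1 at 1.55 Å at the product end of the path and C2-Cl8 at 1.75 Å. At the transition state the optimised structure has lengths of 1.64 Å for C4-B1 and 2.43 Å for C2-Cl8 and 2.02 Å for B1-Cl8 at the transition state.

Now the progress of each bond. By bond order is meant the Wiberg bond order in the IAO basis, by charge the IAO charge, at B3LYP-D3(BJ)/def2-SVP. C4-B1 has made 73% of its change in bond order at the transition state, and C2-Cl8 has made 26% of its change in bond order. B1-Cl8 has made 41% of its change in bond order. C4-B1 is further along than C2-Cl8 at the transition state. This is a central transition state. The saddle point has a single imaginary frequency of 248i cm-1, and of the stretching of the three forming and breaking bonds in the imaginary mode, C2-Cl8 makes up 79%.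

Now the electrons. In the frontier orbitals, the gap from the HOMO of partner B to the LUMO of partner A at B3LYP-D3(BJ)/def2-SVP, 7.1 eV, is larger than the gap from the HOMO of partner A to the LUMO of partner B at B3LYP-D3(BJ)/def2-SVP, 5.5 eV. C2 carries a charge of -0.02 e on C2 at the reactant end of the path and a charge of 0.17 e on C2 at the transition state. Cl8 carries a charge of -0.07 e on Cl8 at the reactant end of the path and a charge of -0.21 e on Cl8 at the transition state.

How high is the climb? Unless something else is named, an energy here is an electronic energy at ωB97M-V/def2-TZVP on geometries from B3LYP-D3(BJ)/def2-SVP in the gas phase and a barrier is counted from the complex of the two partners. For this step, the calculation gives an 18.5 kcal/mol barrier in electronic energy above the complex of the two partners at ωB97M-V/def2-TZVP//B3LYP-D3(BJ)/def2-SVP in the gas phase. Overall the step has a reaction energy of -9.8 kcal/mol in electronic energy between the minima at the two ends of the path at ωB97M-V/def2-TZVP//B3LYP-D3(BJ)/def2-SVP in the gas phase.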